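`F[C:6]1=[CH:9][CH:1]=[CH:5][C@H:8]1[SiH3:3]>>F[C:6]1([SiH3:3])[CH:9]=[CH:1][CH:5]=[CH:8]1`

`O=C[C:6]1=[CH:9][CH:1]=[CH:5][C@H:8]1[SiH3:3]>>O=C[C:6]1([SiH3:3])[CH:9]=[CH:1][CH:5]=[CH:8]1`

The pair shown is made of two reactions of a single class: from left to right as drawn, a [1,5]-sigmatropic shift of a silyl group around a cyclopentadiene ring each time.

A single group separates the two structures: the fluoro member has a fluorine atom on C6 where the formyl member has a formyl group. On the left-hand side of each reaction stands a cyclopentadiene ring with the silyl group on C8, a ring carbon bonded to C6. On the right-hand side stands a cyclopentadiene ring with the silyl group on C6. In both reactions the Si3-C6 bond forms and the Si3-C8 bond breaks. C8-C5 rises to a double bond, as does C9-C1; C6-C9 drops to a single bond, as does C1-C5. The changed group sits on C6, an atom whose bonds change: on the left-hand side it stands next to C8, and on the right-hand side C6 carries both it and the silyl group.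

The structures of reactants and products were optimised once, at B3LYP-D3(BJ)/def2-SVP, and both levels use them; lower means further towards the negative; at 1.0 kcal/mol or less apart, two reaction energies are too close to call; gas phase and electronic energy are common to the four reaction energies; right-hand side less left-hand side, taken between the reactant and the product, each at its lowest located minimum: that is either member's reaction energy.

For the reaction energy at M06-2X/def2-TZVP the calculation returns 8.9 kcal/mol for the fluoro member and 6.2 kcal/mol for the formyl member; the two differ by 2.7 kcal/mol, with the formyl member the lower.

At ωB97M-V/def2-TZVP, 8.4 kcal/mol is computed as the reaction energy of the fluoro member, 6.0 kcal/mol as that of the formyl member; the difference comes to 2.4 kcal/mol, and the lower value belongs to the formyl member.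

Run the formyl member's reaction forwards and the fluoro member's backwards, on paper: the energy of that exchange is the formyl member's reaction energy less the fluoro member's.

Between M06-2X/def2-TZVP and ωB97M-V/def2-TZVP the shifts in reaction energy are -0.5 kcal/mol for the fluoro member, -0.2 kcal/mol for the formyl member; the difference reads -2.7 kcal/mol at M06-2X/def2-TZVP and -2.4 kcal/mol at ωB97M-V/def2-TZVP and so changes by 0.3 kcal/mol.

The count for this class covers 132 pairs built from 107 reactions: 0.3 kcal/mol is the median size of a difference's change, 0.4 kcal/mol that of a reaction energy's shift; in eight pairs out of ten the change is 0.6 kcal/mol or less; a lower member is named at M06-2X/def2-TZVP in 114 pairs; at ωB97M-V/def2-TZVP that member stays lower in 111, gives way in none, and the call is too close in 3; this pair was itself counted.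

If a further pair from the class is to be judged, the difference at M06-2X/def2-TZVP is kept as the estimate at ωB97M-V/def2-TZVP, with 0.6 kcal/mol either way covering eight cases out of ten; the lower member stays the lower in 111 of 114 pairs that can be ranked; for a single reaction energy the median shift is 0.4 kcal/mol, above the difference's 0.3 kcal/mol yet under two times that; agreement between the two settings is counted; the accuracy of either level is a separate matter.

Held against that rule, this pair's difference changes by 0.3 kcal/mol, within the rule's 0.6 kcal/mol; and the formyl member keeps the lower reaction energy from M06-2X/def2-TZVP to ωB97M-V/def2-TZVP.

How often such an estimate holds was counted on some computed cases of the class; for further cases it may hold less often.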